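Notes to self on the aminocyclopropane plus ethylene step. What the forecaster could see: the two reactants, `NC(N)[C:9]1([NH2:1])C[CH2:4]1` and `[CH2:7]=[CH2:3]`, the product `[H]/[N:1]=[C:9](\C[CH2:4][CH2:3][CH3:7])C(N)N`, which bonds change, and the method that the energies would come from. What it could see nothing of: any energy, any length, any bond order.

Reading the drawings myself. C9 is a ring carbon of a three-membered ring and carries the amino nitrogen N1 as well as a carbon with two further amino groups. C4 is a methylene group of that ring. In the product the ring is gone. C4-C9 breaks and C4-C3 forms, so the ethylene carbons sit inside a butyl chain. N1-H1 breaks and C7-H1 forms, so C7 is the methyl carbon of that chain. C9-N1 rises to a double bond and C3-C7 drops to a single bond. The six atoms N1, H1, C7, C3, C4 and C9 make up the ring of reacting atoms at the saddle point.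

Now the forecaster's reasoning. The forecaster pictured a cyclic group transfer in which the ring bond would do the job of the double bond of an ordinary ene reaction. It reasoned that opening the small ring should make the stretching of that bond cheaper, and that the new imine double bond should pay for a weak ring bond. The forecaster thought that the carbon with the two amino groups would be a bystander. It reasoned that ethylene has no polarising group, so that the new carbon-carbon bond would form unassisted and the barrier would stay high. The forecaster expected the energy released by the reaction to keep the barrier under that of unstrained relatives. For the geometry it expected the ring bond to be stretched but not cleaved, and it expected the hydrogen to sit roughly in the middle between nitrogen and carbon. From those two features the forecaster concluded that the transition state would be central.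

Then the calculation, geometry before energy. The saddle point shows lengths of 1.42 Å for C7-H1 and 2.32 Å for C4-C3 and 1.25 Å for N1-H1 and 2.07 Å for C4-C9 at the transition state. A word on definitions: bond orders are Wiberg bond orders in the IAO basis and charges are IAO charges, at B3LYP-D3(BJ)/def2-SVP on the data set's geometries. For the two breaking bonds, the bond order of C4-C9 at the transition state, 0.38, is smaller than that of N1-H1, 0.50. For the two forming bonds, the bond order of C7-H1 at the transition state, 0.39, and that of C4-C3, 0.44, are about the same. The two bonds that change order within the six-atom ring come out as C9-N1 with a bond order of 1.43 at the transition state and C3-C7 with a bond order of 1.44. On how much of the change is done: C4-C9 has made 60% of its change in bond order, and at the transition state, C7-H1, C4-C3 and N1-H1 are about equally far along. Averaged over the set, the four forming and breaking bonds have made 48% of their change in bond order on average at the transition state.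

For the energies, the convention: the level is B3LYP-D3/TZVP in the gas phase and the energies are given in electronic energy, unless something else is named; a barrier is counted from the separate reactants, each as the data set optimised it on its own. The saddle point and the energies, at B3LYP-D3/TZVP, come from the RGD1 data set, which assigned the saddle point to this reaction with a trained classifier and reports no path followed from it at a DFT level; ours, on the data set's geometries, are the bond orders and charges, at B3LYP-D3(BJ)/def2-SVP. The calculation gives a barrier in electronic energy at B3LYP-D3/TZVP in the gas phase (above the separate reactants, each as the data set optimised it on its own) that comes to 49.3 kcal/mol. Between the two sides it gives a reaction energy of -36.1 kcal/mol in electronic energy at B3LYP-D3/TZVP in the gas phase (between the molecules of the two sides, each as the data set optimised it on its own). For the back reaction it gives a reverse barrier in electronic energy at B3LYP-D3/TZVP in the gas phase (above the product as the data set optimised it on its own) that comes to 85.3 kcal/mol.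

Verdicts, item by item. On the barrier: the blind forecast of 38.0 kcal/mol for the barrier in electronic energy at B3LYP-D3/TZVP in the gas phase (above the separate reactants, each as the data set optimised it on its own) lies 11.3 kcal/mol under the calculated value. On the ring bond: the blind forecast of 2.10 Å for C4-C9 at the transition state is 0.03 Å longer than the calculated value and counts as a hit. On the bond from carbon to the transferred hydrogen: the forecast of 1.45 Å for C7-H1 is 0.03 Å longer than the calculated value and counts as a hit. On the position of the saddle point: the blind forecast that the transition state would be central holds: the saddle point is central.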